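`CC[S@:6](=O)c1cccc(F)c1.C[C:2](=[O:1])[O:3][OH:9]`

With S6-O9 and H9-O1 to be made and O9-H9 and O9-O3 to be broken in `CC[S@:6](=O)c1cccc(F)c1.C[C:2](=[O:1])[O:3][OH:9]>>CC[S@:6](=O)(c1cccc(F)c1)=[O:9].C[C:2]([OH:1])=[O:3]`, what happens at the reacting atoms, and what barrier does the calculation give for this step, among others of its class?

As drawn, from left to right, this step is an oxidation of a sulfoxide to a sulfone by a peracid.

The barrier is computed for the neutral sulfoxide and the neutral peracid in the gas phase, so it gives no rate, and this step alone does not show how a sulfoxide compares with its sulfide.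

The sulfoxide `CC[S@:6](=O)c1cccc(F)c1` has at S6 an ethyl group, one oxygen and a phenyl ring, and the ring carries a fluorine meta to the sulfur. S6 is drawn as a stereocentre. The peracid `C[C:2](=[O:1])[O:3][OH:9]` is an open chain: a methyl group stands on C2, C2 has a double bond to O1 and a single bond to O3, O3 is bonded to O9, and O9 is bonded to H9. The atom that passes from one molecule to the other is O9, the terminal oxygen of the peroxide unit, and it arrives on S6 stripped of both its former partners. S6-O9 forms at the sulfur. On the peracid side, O9-O3 breaks and O9-H9 breaks, while H9-O1 forms at the oxygen that was the carbonyl oxygen. C2-O1 drops to a single bond and O3-C2 rises to a double bond. New in the sulfone `CC[S@:6](=O)(c1cccc(F)c1)=[O:9]` is O9 as a second oxygen on S6. In the carboxylic acid `C[C:2]([OH:1])=[O:3]`, O1 now bears the former H9 and O3 is the carbonyl oxygen.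

Counted from the separated molecules: electronic energies, gas phase, geometries from B3LYP-D3(BJ)/def2-SVP throughout.

9.9 kcal/mol at B3LYP/def2-SVP, 5.5 kcal/mol at B3LYP-D3(BJ)/def2-SVP: this step's barrier moves by -4.4 kcal/mol between the two.

Of its class 44 steps are computed alike: for them that move has a median of -4.5 kcal/mol, and eight of ten lie between -5.2 kcal/mol and -3.3 kcal/mol: this step lies inside that span.

What carries over to a next step computed alike is the barrier at B3LYP/def2-SVP plus the class's median, with an allowance of 1.2 kcal/mol, as an estimate of the barrier at B3LYP-D3(BJ)/def2-SVP: eight of ten or more of the counted steps lay inside.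

4.4 kcal/mol is this step's miss with nothing added, 0.1 kcal/mol its miss with the median added (9.9 kcal/mol gives 5.4 kcal/mol, against 5.5 kcal/mol at B3LYP-D3(BJ)/def2-SVP); the second is within the allowance.

This step is itself among the 44 steps counted.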